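Exam question: which bonds change in the step `C/[N+:4]([CH2-:1])=[CH:3]/C.CCO[C:6]#[CH:9]>>CCO[C:6]1=[CH:9][CH2:1][N:4](C)[C@@H:3]1C`, and how does the energy run along its path from the reactant end to the product end?

The ring of atoms in which the bonds change holds five atoms: C1, N4, C3, C6 and C9. The step drawn here, read from left to right, is a 1,3-dipolar cycloaddition of an azomethine ylide to an alkyne. The ylide brings C1, N4 and C3 to this ring, with N4 standing between the two carbons, and the alkyne brings C6 and C9.

One partner is `C/[N+:4]([CH2-:1])=[CH:3]/C`. Here N4 carries a methyl group and the positive formal charge. It is bonded to C1, a methylene end with the negative formal charge, and by a double bond to C3, which bears a methyl group and one hydrogen. The other partner is `CCO[C:6]#[CH:9]`. Its C6 bears the ethoxy group through oxygen, its C9 bears one hydrogen, and a triple bond joins these two carbons.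

The drawn product is `CCO[C:6]1=[CH:9][CH2:1][N:4](C)[C@@H:3]1C`. Two bonds form: C3-C6 forms between the methyl-bearing carbon of the ylide and the ethoxy-bearing carbon of the alkyne, and C1-C9 forms between the methylene end and the terminal carbon of the alkyne. As drawn, C3-N4 drops to a single bond, C6-C9 is a double bond in the ring, and N4 carries no formal charge. C6 with its ethoxy group stands beside C3 with its methyl group.

What remains open is how the energy and the bond orders run between these structures. The setting, unless another is named: electronic energy, B3LYP-D3(BJ)/def2-SVP, the gas phase, with a barrier measured from the complex of the two partners. Charges are IAO charges and bond orders are Wiberg bond orders in the IAO basis.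

The pairs of atoms to look at are C3 with C6 and C1 with C9. Once 1% of the stretch of the path in which the bonds change lies behind, the electronic energy at B3LYP-D3(BJ)/def2-SVP in the gas phase has come to 2.1 kcal/mol above the complex of the two partners; C3-C6 measures 2.68 Å (bond order 0.07), C1-C9 measures 2.95 Å (0.06).

Where does the transition state lie? The transition state lies at 23% of the stretch of the path in which the bonds change.

How high is the barrier there? The calculation gives a 3.8 kcal/mol barrier in electronic energy above the complex of the two partners at B3LYP-D3(BJ)/def2-SVP in the gas phase. Beside it stands a 5.1 kcal/mol barrier in electronic energy above the complex of the two partners at ωB97M-V/def2-TZVP//B3LYP-D3(BJ)/def2-SVP in the gas phase.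

Is the transition state early or late? At the transition state the two forming bonds stand, on average, at 17% of their change in bond order; under 40% counts as early and over 60% as late, so it is early; the per cent of the stretch measures something else, the place on the way. The path has a single stage.

The bonds to look at next are C3-C6 and C1-C9. Once 74% of the stretch of the path in which the bonds change lies behind, the electronic energy at B3LYP-D3(BJ)/def2-SVP in the gas phase has come to 38.9 kcal/mol below the complex of the two partners; C3-C6 measures 1.64 Å (bond order 0.89), C1-C9 measures 2.10 Å (0.77).

From the point at 74% of that stretch the energy has 49.4 kcal/mol yet to fall to the minimum at the product end of the path. The step as a whole has a reaction energy of -88.3 kcal/mol in electronic energy between the minima at the two ends of the path at B3LYP-D3(BJ)/def2-SVP in the gas phase.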